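Notes to self on the fragmentation of `CNCC=O`. The forecaster could see the drawn structures, the bonds that change, and what was asked; it saw nothing of the calculated geometry or energies.

The labelled reaction is `C[NH:2][CH2:5][CH:3]=O>>C[N:2]=[CH2:5].O=[CH2:3]`. In the reactant, N2 carries H2 and a methyl group and is bonded to the methylene carbon C5, which is bonded to the formyl carbon C3. On the product side there are two molecules, `[CH2:5]=[N:2]C` and `[CH2:3]=O`. Reading the two sides against each other: C3-H2 forms, N2-H2 breaks, C5-C3 breaks, and C5-N2 rises to a double bond. The reacting atoms N2, C5, C3 and H2 close a ring of four atoms at the transition state.

Now the reasoning of the forecast. The forecaster reasoned that a ring this tight would be costly to reach and that the formyl carbon would make a poor leaving group, so the barrier should be high. The forecaster argued that the lone pair on nitrogen would push into the developing double bond toward C5 and that the acyl carbon should take up the hydrogen fairly readily. It reasoned that both effects should pull the barrier below that of an analogous hydrocarbon elimination. On geometry, the forecaster thought that cleavage between the heavy atoms would be the more advanced change in so tight an arrangement, so C5-C3 should be stretched a good deal at the transition state. The forecaster pictured the hydrogen as still partly attached to N2, so that C3-H2 would stand clearly above its final length. The forecaster concluded that the transition state should be late, since it expected the carbon-carbon bond largely cleaved, the hydrogen in flight and an energy cost to the products.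

The energies are electronic energies at B3LYP-D3/TZVP in the gas phase, each side as the set optimised it, each molecule on its own: the energies and the saddle point come from the RGD1 data set, which assigned the saddle point to this reaction with a trained classifier and reports no path followed from it at a DFT level. Ours are the bond orders (Wiberg, IAO basis) and the IAO charges, at B3LYP-D3(BJ)/def2-SVP on the set's geometries.

Geometry comes before the energies in these notes. For the new bond to hydrogen, the optimised saddle point has C3-H2 measuring 1.22 Å at the transition state. On that distance: the forecast of 1.45 Å for C3-H2 is 0.23 Å longer than the calculated value. The bond that H2 gives up appears as N2-H2 measuring 1.62 Å. Between the two carbons the calculation finds C5-C3 measuring 1.68 Å. The forecast of 2.10 Å for C5-C3 is 0.42 Å longer than the calculated value.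

The bond orders give each bond's share of its change. For the two bonds to hydrogen: C3-H2 has made 69% of its change in bond order, and N2-H2 has made 76% of its change in bond order. For the carbon-carbon bond: C5-C3 has made 26% of its change in bond order. Set against the hydrogen transfer, C3-H2 is further along than C5-C3 at the transition state, and at the transition state, C5-C3 is less advanced than N2-H2. The forecaster's guess that cleavage between the heavy atoms would be the more advanced change does not hold. The bond between C5 and N2 shows up as C5-N2 with a bond order of 1.16 at the transition state. Worth noting for the overall position: on average the three forming and breaking bonds stand at 57% of their change in bond order. As to where the saddle point stands, the blind forecast that the transition state would be late does not hold: the saddle point is central.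

Energies to finish. Between the two sides the computed difference is a 24.4 kcal/mol reaction energy. For the way back there is a reverse barrier above the separate products that comes to 56.6 kcal/mol. In the forward direction the calculation gives a barrier above the reactant that comes to 80.9 kcal/mol. Checked against this number, the blind forecast of 76.0 kcal/mol for the barrier lies 4.9 kcal/mol under the calculated value.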